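`CC(C)(C)C[c:6]1[n:2][n:7][n:9](C)[n:5]1`

On the ring carbon C6 sits a neopentyl group: a methylene is bonded to C6, and that methylene carries a tert-butyl group. On the ring nitrogen N9 sits a methyl group. These are the two substituents of `CC(C)(C)C[c:6]1[n:2][n:7][n:9](C)[n:5]1`; the other three nitrogens, N2, N7 and N5, carry no group at all. The ring has five atoms, one carbon and four nitrogens. Going round it from the carbon, the order is C6, N2, N7, N9, N5, and back to C6. So C6 has three neighbours, N2, N5 and the methylene of the neopentyl group, and N9 has three as well, N7, N5 and its methyl group. N5 stands between the two substituted ring atoms.

The reaction as drawn is `CC(C)(C)C[c:6]1[n:2][n:7][n:9](C)[n:5]1>>CC(C)(C)C[C:6]#[N+:5][N-:9]C.[N:7]#[N:2]`. In it the ring opens and gives up two of its nitrogens. The bond C6-N2 breaks, and in the same step the bond N9-N7 breaks, which cuts the pair N2 and N7 out of the ring. That pair leaves as dinitrogen, `[N:7]#[N:2]`, and N7-N2 ends up as its triple bond. What remains is an open chain, `CC(C)(C)C[C:6]#[N+:5][N-:9]C`, in which C6-N5 ends up as a triple bond. N5 bears a formal positive charge and stays bonded to N9, which bears a formal negative charge. The neopentyl group is still on C6, at one end of the chain, and the methyl group is still on N9, at the other end. One molecule goes in, and two come out: the open chain and dinitrogen.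

A card of this reaction's class is counted over 39 reactions that we have computed ourselves, each with a path that joins its two ends; each is, as drawn, a loss of dinitrogen from a 2,5-disubstituted tetrazole to a nitrile imine; all of them have an acceptor group, an alkyl group or a substituted alkyl group as their varied group. At ωB97M-V/def2-TZVP//B3LYP-D3(BJ)/def2-SVP in the gas phase, all energies are electronic; a barrier counts from the minimum at the reactant end of the path. The card's median barrier is 51.5 kcal/mol, and eight of ten of its barriers lie between 45.7 kcal/mol and 52.9 kcal/mol. Tried on its own members, each left out in turn, the median of the others misses the calculated barrier by 2.3 kcal/mol on the mean; 79% of these estimates lie within two kcal/mol. For this reaction the estimate, the median of the other members, is 51.5 kcal/mol. The calculation gives a barrier of 50.3 kcal/mol. That lies inside the span of the card's middle eight tenths. The estimate came out 1.2 kcal/mol too high, a miss smaller than the card's mean error of 2.3 kcal/mol. At the saddle point, for C6-N2 the card's middle eight tenths run from 1.78 Å to 1.83 Å, the card's estimate is 1.81 Å, the calculated length 1.81 Å; for N9-N7 the card's middle eight tenths run from 2.13 Å to 2.26 Å, the card's estimate is 2.16 Å, the calculated length 2.13 Å. The saddle point is late, judged by how far the bond changes have come.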